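`CC[C:6](C(=O)OC)=[N+:7]=[N-:5].N#C[C:3](C#N)=[CH2:1]`

At the saddle point the bonds change in a ring of five reacting atoms, C6, N7, N5, C3 and C1, and the reaction as drawn carries these labels: `CC[C:6](C(=O)OC)=[N+:7]=[N-:5].N#C[C:3](C#N)=[CH2:1]>>CC[C@@:6]1(C(=O)OC)[N:7]=[N:5][C:3](C#N)(C#N)[CH2:1]1`.

As drawn, from left to right, this step is a 1,3-dipolar cycloaddition of a diazo compound to an alkene.

What does the diazo compound bring to the ring? It brings a chain of three atoms, C6, N7 and N5. C6 carries an ethyl group and a methyl ester group, and a double bond joins it to N7. N7 bears the formal positive charge and is joined by a double bond to N5. This terminal nitrogen bears the formal negative charge, and the molecule is neutral overall.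

What does the alkene bring? It brings two carbons, C1 and C3, joined by the double bond C1-C3. C1 is a methylene end with two hydrogens. C3 carries two cyano groups.

Which bonds form? Two bonds form, and each joins one molecule to the other. C6-C1 forms between the substituted carbon of the diazo compound and the methylene end. N5-C3 forms between the terminal nitrogen and the carbon with the cyano groups.

What becomes of the bonds already present? C6-N7 drops to a single bond, and C1-C3 drops to a single bond. N7-N5 is drawn double on both sides of the arrow.

What is new in the product? The two new bonds close a ring. C6 now bears the ethyl group, the ester group, N7 and C1, and it is a stereocentre drawn with one configuration. C3 bears both cyano groups, N5 and C1. N7 and N5 carry no formal charge.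

B3LYP-D3(BJ)/def2-SVP, gas phase, for energies, geometries and harmonic frequencies alike; in this class two molecules meet at the saddle point, and both barriers count from the separated molecules. Added here is the change in zero-point energy, the energy that a molecule's vibrations keep even at absolute zero. In electronic energy 3.2 kcal/mol, with zero-point energy 4.2 kcal/mol: this reaction's correction comes to +1.0 kcal/mol. 641 reactions counted for the class: a median correction of +1.6 kcal/mol, four in five between +1.2 kcal/mol and +2.0 kcal/mol. For a further reaction of the class: its electronic barrier plus 1.6 kcal/mol, margin 0.4 kcal/mol: enough in at least four of five counted reactions. 3.2 kcal/mol plus 1.6 kcal/mol makes 4.8 kcal/mol; computed: 4.2 kcal/mol; the gap, 0.6 kcal/mol, lies outside the margin.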